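Question: how does the barrier of the fragmentation `N[CH:1](O)[O:4][CH:6]=[O:7]>>[O+:7]#[C-:6].N[C:1](O)=[O:4].[H][H]` come out at each of three levels of theory when the geometries are kept as optimised at one of them?

Answer. Start with the reactant `N[CH:1](O)[O:4][CH:6]=[O:7]`. C1 carries four different neighbours: an amino group, a hydroxyl group, the hydrogen H1 and the oxygen O4. O4 is the bridge to the formyl carbon C6, which bears the hydrogen H6 and the carbonyl oxygen O7. The products are `[O+:7]#[C-:6]`, `N[C:1](O)=[O:4]` and `[H][H]`, so the bookkeeping can be read straight from the drawings. C1-H1 breaks, C6-H6 breaks and C6-O4 breaks. H1-H6 forms and gives the hydrogen molecule. C1-O4 rises to a double bond, which leaves the amino and hydroxyl groups on a carbonyl carbon. C6 keeps only O7 as a neighbour, and C6-O7 rises to a triple bond.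

At the saddle point, five of the six named atoms form a ring, and one of the changing bonds lies outside that ring. The ring atoms can be traced along the changing bonds: C1, H1, H6, C6 and O4. O7 is the labelled atom left over, attached to C6.

Three bonds break in this one step. How high is the barrier, and where do the three fragments lie against the reactant? A convention comes before the values: energies are given in electronic energy at B3LYP-D3(BJ)/def2-SVP in the gas phase, unless something else is named, and a barrier is counted from the minimum at the reactant end of the path.

The saddle point and the minima on both sides were optimised at B3LYP-D3(BJ)/def2-SVP. For the climb to this saddle point the calculation finds a barrier of 56.1 kcal/mol in electronic energy above the minimum at the reactant end of the path at B3LYP-D3(BJ)/def2-SVP in the gas phase. Across the whole step it yields a -0.5 kcal/mol reaction energy in electronic energy between the minima at the two ends of the path at B3LYP-D3(BJ)/def2-SVP in the gas phase.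

What does a single point at each other level give? Take the level with the same basis set. The computed climb is a barrier of 57.2 kcal/mol in electronic energy above the minimum at the reactant end of the path at B3LYP/def2-SVP//B3LYP-D3(BJ)/def2-SVP in the gas phase, and set against B3LYP-D3(BJ)/def2-SVP, B3LYP/def2-SVP//B3LYP-D3(BJ)/def2-SVP raises the barrier, counted from the minimum at the reactant end of the path, by 1.1 kcal/mol, both in electronic energy in the gas phase. The energy balance of the step at this level is a -1.3 kcal/mol reaction energy in electronic energy between the minima at the two ends of the path at B3LYP/def2-SVP//B3LYP-D3(BJ)/def2-SVP in the gas phase.

The remaining level changes both the functional and the basis set. The single points there yield a barrier of 62.7 kcal/mol in electronic energy above the minimum at the reactant end of the path at M06-2X/def2-TZVP//B3LYP-D3(BJ)/def2-SVP in the gas phase, with a -1.9 kcal/mol reaction energy in electronic energy between the minima at the two ends of the path at M06-2X/def2-TZVP//B3LYP-D3(BJ)/def2-SVP in the gas phase. As for the difference, set against B3LYP-D3(BJ)/def2-SVP, M06-2X/def2-TZVP//B3LYP-D3(BJ)/def2-SVP raises the barrier, counted from the minimum at the reactant end of the path, by 6.6 kcal/mol, both in electronic energy in the gas phase.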